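Student: When the alkene carbon of `C=CCC(O)CO` picks up `N=C=O`, what happens to the bonds on the way to the amide?

Tutor: Let us begin at the reactant end, with both molecules as drawn. The labelled alkene is `C=[CH:9]CC(O)CO`. C9 is the inner carbon of the terminal double bond; it carries the hydrogen H9 and the chain with the two hydroxyl groups. The labelled partner is `O=[C:3]=[NH:2]`, in which the carbon C3 stands between an oxygen and the nitrogen N2. The product is `C=[C:9](CC(O)CO)[C:3](=O)[NH2:2]`, an amide whose carbonyl carbon is attached to C9.

Compare the two sides and you can list the changes. C3-C9 forms. N2-H9 forms. C9-H9 breaks. The hydrogen thus leaves the carbon that receives the new carbon substituent and ends on the nitrogen next to C3. The four reacting atoms, C9, C3, N2 and H9, make a ring of four atoms at the transition state.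

That leaves several things open. How high is the barrier? Where on the path does the transition state lie? Do the two new bonds grow side by side, or one after the other?

Two conventions are needed for what comes. For the energies, barriers are counted from the complex of the two partners; unless something else is named they are given in electronic energy, in the gas phase, at B3LYP-D3(BJ)/def2-SVP. For the bonds, by bond order is meant the Wiberg bond order in the IAO basis.

Now walk along the path. Near the start of the stretch, look at the distance between the two carbons, at the distance from the nitrogen to the hydrogen, and at the bond that still holds H9: at 6% of the stretch of the path in which the bonds change the electronic energy at B3LYP-D3(BJ)/def2-SVP in the gas phase is 26.0 kcal/mol above the complex of the two partners, with C3-C9 at 2.23 Å (bond order 0.11), N2-H9 at 2.02 Å (0.01), C9-H9 at 1.08 Å (0.88).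

Next, go to the middle of the stretch and look at the same three contacts again, asking yourself which of the bond orders differ from the values you have just read. There, at 50% of that stretch the energy is 51.3 kcal/mol, with C3-C9 at 1.82 Å (bond order 0.44), N2-H9 at 1.79 Å (0.05), C9-H9 at 1.12 Å (0.71).

You asked about the top of the climb. As to its place, the transition state comes at 68% of the stretch of the path in which the bonds change. The three contacts deserve one further look at that very place: at 68% of the stretch of the path in which the bonds change the electronic energy at B3LYP-D3(BJ)/def2-SVP in the gas phase is 57.5 kcal/mol above the complex of the two partners, with C3-C9 at 1.70 Å (bond order 0.65), N2-H9 at 1.54 Å (0.24), C9-H9 at 1.26 Å (0.48). The calculation characterises the position in this way: judged by how far the bond changes have come, the transition state is central.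

The height of the climb comes out as a 57.5 kcal/mol barrier in electronic energy above the complex of the two partners at B3LYP-D3(BJ)/def2-SVP in the gas phase. Energies recomputed on the same geometries yield a 61.1 kcal/mol barrier in electronic energy above the complex of the two partners at ωB97M-V/def2-TZVP//B3LYP-D3(BJ)/def2-SVP in the gas phase.

What remains is your question about the sequence of the two new bonds, the one from carbon to carbon and the one from nitrogen to hydrogen. On that, along the path N2-H9 lags behind C3-C9.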